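The question is how high the barrier of the step below stands and how its transition state looks. The forecaster saw the structures and the bonds that change, and it saw no number of the calculation.

The reaction as drawn is `COC(=O)[c:9]1c(=O)o[cH:1][cH:2][cH:3]1.CO[CH:7]=[CH2:8]>>COC(=O)[C@@:9]12C(=O)O[C@@H:1]([CH:2]=[CH:3]1)[CH2:8][C@H:7]2OC`. As drawn, from left to right, this step is a Diels-Alder reaction of a 2-pyrone with an alkene. Partner A is `COC(=O)[c:9]1[cH:3][cH:2][cH:1]oc1=O`, which bears C1, C2, C3 and C9, and partner B is `[CH2:8]=[CH:7]OC`, which bears C7 and C8.

Reading the drawing gives the following. C9 carries the ester group and is bonded to the ring carbonyl carbon and to C3. C1 is bonded to the ring oxygen and to C2. C7 carries the methoxy group, and C8 is the methylene end of the alkene. Two bonds form, C9-C7 and C1-C8. C3-C2 rises to a double bond, while C9-C3, C2-C1 and C7-C8 each drop to a single bond.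

The forecaster mistakenly reasoned that the strongest donor-acceptor interaction would be concentrated at C9-C7, with the ester group acting on C9 and the methoxy group acting on C7; in fact these groups make C1 the electrophilic end of the diene and C8 the nucleophilic end of the alkene. On the forecaster's premise, C9-C7 should be the shorter bond at the transition state, and C1-C8 should be the longer one. The forecaster thought that both bonds would still be long at the saddle point, so it expected an early transition state. The forecaster argued that disrupting the pyrone ring would cost energy, and that this cost should show in the barrier.

Now to the geometry. The calculation finds a saddle point with a single imaginary frequency of 496i cm-1. The new bond at the ester-bearing carbon ends with a C9-C7 distance of 1.59 Å at the product end of the path, and the optimised saddle point has a C9-C7 distance of 2.68 Å at the transition state. The forecast of 2.10 Å for C9-C7 was 0.58 Å too short. The second new bond ends with a C1-C8 distance of 1.54 Å at the product end of the path, and the saddle point has a C1-C8 distance of 1.96 Å at the transition state. The forecast of 2.55 Å for C1-C8 was 0.59 Å too long.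

How far have the bonds come? By bond order is meant the Wiberg bond order in the IAO basis, by charge the IAO charge, at B3LYP-D3(BJ)/def2-SVP. The computed structure has C9-C7 with a bond order of 0.17 at the transition state and C1-C8 with a bond order of 0.52. Put as progress, C9-C7 has covered 19% of the way to its product bond order, and C1-C8 has covered 52% of the way to its product bond order. On average the two forming bonds stand at 35% of their change in bond order. The blind forecast that the transition state would be early holds: the saddle point is early.

The sequence of the bond changes comes next. At the transition state, C1-C8 is further along than C9-C7, and along the path C1-C8 changes before C9-C7. Along the path the bonds change in one stage. In the imaginary mode, C9-C7 makes up 10% of the stretching of the two forming bonds in the imaginary mode, and C1-C8 makes up 90% of the stretching of the two forming bonds in the imaginary mode. The ring of partner A at the saddle point has C3-C2 with a bond order of 1.53 at the transition state, C9-C3 with a bond order of 1.33 and C2-C1 with a bond order of 1.25. Partner B has C7-C8 with a bond order of 1.39.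

Which frontier orbitals lie closest? Partner B offers the HOMO of partner B at -6.1 eV at B3LYP-D3(BJ)/def2-SVP, and partner A offers the LUMO of partner A at -2.5 eV at B3LYP-D3(BJ)/def2-SVP. The gap from the HOMO of partner B to the LUMO of partner A at B3LYP-D3(BJ)/def2-SVP, 3.7 eV, is smaller than the gap from the HOMO of partner A to the LUMO of partner B at B3LYP-D3(BJ)/def2-SVP, 7.6 eV.

That leaves the energies. Barriers are counted from the complex of the two partners; unless something else is named they are given in electronic energy with zero-point energy, in the gas phase, at PBE0-D3(BJ)/def2-TZVP//B3LYP-D3(BJ)/def2-SVP. The cost of bending each partner into its saddle-point shape comes first: the electronic distortion energy of partner A at B3LYP-D3(BJ)/def2-SVP in the gas phase, 22.6 kcal/mol, is larger than that of partner B, 12.2 kcal/mol. Against this cost stands an electronic interaction energy of -23.9 kcal/mol between the two distorted partners at the transition state at B3LYP-D3(BJ)/def2-SVP in the gas phase. The far end of the path brings a reaction energy in electronic energy with zero-point energy between the minima at the two ends of the path at PBE0-D3(BJ)/def2-TZVP//B3LYP-D3(BJ)/def2-SVP in the gas phase that comes to -19.2 kcal/mol.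

For the climb itself, the calculation has a barrier in electronic energy above the separated molecules at B3LYP-D3(BJ)/def2-SVP in the gas phase that comes to 10.8 kcal/mol. What the question asks for is a barrier in electronic energy with zero-point energy above the complex of the two partners at PBE0-D3(BJ)/def2-TZVP//B3LYP-D3(BJ)/def2-SVP in the gas phase that comes to 15.8 kcal/mol. The blind forecast of 20.0 kcal/mol for the barrier in electronic energy with zero-point energy above the complex of the two partners at PBE0-D3(BJ)/def2-TZVP//B3LYP-D3(BJ)/def2-SVP in the gas phase was 4.2 kcal/mol too high.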